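In `C[C:1](=[O:9])[C:5](C(F)F)=[C:4]=[O:7].[CH:3]#[CH:2]>>C[c:1]1[o:9][cH:3][cH:2][c:4](=[O:7])[c:5]1C(F)F`, the bonds to be made are O9-C3 and C4-C2, and no bond has to be broken. The step drawn here, read from left to right, is a [4+2] cycloaddition of an alpha-oxoketene with an alkyne to a 4H-pyran-4-one. The alpha-oxoketene carries on C5 a difluoromethyl group and an acetyl group, made up of the carbonyl carbon C1, its oxygen O9 and a methyl group. C5 also holds a double bond to C4, the central carbon of the ketene, which is bonded to O7 and C5 alone. The alkyne is acetylene, whose carbons C3 and C2 share a triple bond and bear one hydrogen each. O9 attaches to C3 and C4 to C2, which closes a six-membered ring of O9, C3, C2, C4, C5 and C1. In that ring C1-C5 rises to a double bond, O9-C1 drops to a single bond, C5-C4 drops to a single bond, and C3-C2 drops from a triple to a double bond. Every structure stays as optimised in the gas phase; a solvent model changes the energy alone; barriers are heights above the separated molecules; the level is B3LYP-D3(BJ)/def2-SVP throughout, and the kind of energy is electronic. The barrier of this step is 14.7 kcal/mol in the gas phase, 16.4 kcal/mol in a conductor-like polarizable continuum model of toluene; the shift with the change of medium is +1.7 kcal/mol. Across the 277 steps counted in this class, a median shift of +1.4 kcal/mol is found, and a span of +0.8 kcal/mol to +1.8 kcal/mol for eight of ten; this step belongs to those counted and lies within that span. For a further step that belongs to this class, its barrier in the gas phase plus 1.4 kcal/mol stands for the one in the conductor-like model of toluene, the margin being 0.6 kcal/mol, the span's greatest distance from the median; such a margin leaves the continuum model's own error aside. For the step at hand, 14.7 kcal/mol plus 1.4 kcal/mol gives 16.1 kcal/mol, and the calculation in the conductor-like model of toluene has 16.4 kcal/mol; the two lie 0.3 kcal/mol apart, inside the margin; had nothing been added, 1.7 kcal/mol would lie between the two. B3LYP-D3(BJ)/def2-SVP puts this step's gas-phase barrier too low: on the same geometries ωB97M-V/def2-TZVP gives 21.8 kcal/mol.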